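Right, look at this step with me: `CO[C:8](=O)[C@@:2]1(C)[CH:5]=[CH:3][C:7](CC#N)=[CH:9]1>>CO[C:8](=O)[C@H:9]1[C:2](C)=[CH:5][CH:3]=[C:7]1CC#N`. Start with what sits on the reacting atoms. C2 is a ring carbon carrying two groups, a methyl group and the ester group, whose carbonyl carbon is C8. Beside C2 in the five-membered ring stands C9, which carries a hydrogen and is double-bonded to C7, and C7 bears the cyanomethyl group.

What has to change? C8-C2 breaks and C8-C9 forms, so the ester group passes to the neighbouring ring carbon, and the methyl group stays on C2. Around the ring, C2-C5 rises to a double bond and so does C7-C3, while C9-C7 drops to a single bond and so does C3-C5. The step drawn here, read from left to right, is a [1,5]-sigmatropic shift of an acyl group around a cyclopentadiene ring.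

The saddle point and the minima on both sides were optimised at B3LYP-D3(BJ)/def2-SVP in the gas phase. Every other level you meet today is a single point on those geometries. So you have three questions. How high is the barrier at the geometry's own level? What do the other levels give for this saddle point? And how far does each of those numbers lie from the first one?

Read every energy as electronic energy at B3LYP-D3(BJ)/def2-SVP in the gas phase unless the sentence names something else, and every barrier as measured from the reactant at its lowest located minimum.

Start at the geometry's own level, where the calculation finds a 28.2 kcal/mol barrier above the reactant at its lowest located minimum, in electronic energy at B3LYP-D3(BJ)/def2-SVP in the gas phase. What happens once the dispersion term is dropped? You get a 28.6 kcal/mol barrier above the reactant at its lowest located minimum, in electronic energy at B3LYP/def2-SVP//B3LYP-D3(BJ)/def2-SVP in the gas phase. Now take a level with a second functional and another basis set, which brings a 28.8 kcal/mol barrier above the reactant at its lowest located minimum, in electronic energy at M06-2X/6-31G(d)//B3LYP-D3(BJ)/def2-SVP in the gas phase. Then come two levels with a third functional. With its first basis set you find a 30.9 kcal/mol barrier above the reactant at its lowest located minimum, in electronic energy at ωB97X-D/6-311+G(d,p)//B3LYP-D3(BJ)/def2-SVP in the gas phase. With its second basis set you find a 30.8 kcal/mol barrier above the reactant at its lowest located minimum, in electronic energy at ωB97X-D/def2-TZVP//B3LYP-D3(BJ)/def2-SVP in the gas phase. A level with a fourth functional closes the list with a 31.0 kcal/mol barrier above the reactant at its lowest located minimum, in electronic energy at ωB97M-V/def2-TZVP//B3LYP-D3(BJ)/def2-SVP in the gas phase.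

And the far end of the path? How does the product stand against the reactant? The geometry's own level gives a reaction energy of -5.9 kcal/mol between the reactant and the product, each at its lowest located minimum, in electronic energy at B3LYP-D3(BJ)/def2-SVP in the gas phase. Go through the levels in the same sequence and you meet a reaction energy of -4.7 kcal/mol between the reactant and the product, each at its lowest located minimum, in electronic energy at B3LYP/def2-SVP//B3LYP-D3(BJ)/def2-SVP in the gas phase, then a reaction energy of -4.8 kcal/mol between the reactant and the product, each at its lowest located minimum, in electronic energy at M06-2X/6-31G(d)//B3LYP-D3(BJ)/def2-SVP in the gas phase. The two levels with the third functional bring a reaction energy of -4.1 kcal/mol between the reactant and the product, each at its lowest located minimum, in electronic energy at ωB97X-D/6-311+G(d,p)//B3LYP-D3(BJ)/def2-SVP in the gas phase and a reaction energy of -4.0 kcal/mol between the reactant and the product, each at its lowest located minimum, in electronic energy at ωB97X-D/def2-TZVP//B3LYP-D3(BJ)/def2-SVP in the gas phase. The level with the fourth functional gives a reaction energy of -3.5 kcal/mol between the reactant and the product, each at its lowest located minimum, in electronic energy at ωB97M-V/def2-TZVP//B3LYP-D3(BJ)/def2-SVP in the gas phase.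

Now set each barrier against the geometry's own level, and take the dispersion term to begin with. At B3LYP-D3(BJ)/def2-SVP, in electronic energy, the D3(BJ) dispersion term moves the barrier, counted from the reactant at its lowest located minimum, by 0.4 kcal/mol, which counts as about the same. For the level with the second functional, going from B3LYP-D3(BJ)/def2-SVP to M06-2X/6-31G(d)//B3LYP-D3(BJ)/def2-SVP, in electronic energy in the gas phase, moves the barrier, counted from the reactant at its lowest located minimum, by 0.6 kcal/mol, which counts as about the same. With the third functional and its first basis set, going from B3LYP-D3(BJ)/def2-SVP to ωB97X-D/6-311+G(d,p)//B3LYP-D3(BJ)/def2-SVP, in electronic energy in the gas phase, raises the barrier, counted from the reactant at its lowest located minimum, by 2.7 kcal/mol. With its second basis set, going from B3LYP-D3(BJ)/def2-SVP to ωB97X-D/def2-TZVP//B3LYP-D3(BJ)/def2-SVP, in electronic energy in the gas phase, raises the barrier, counted from the reactant at its lowest located minimum, by 2.6 kcal/mol. And for the level with the fourth functional, going from B3LYP-D3(BJ)/def2-SVP to ωB97M-V/def2-TZVP//B3LYP-D3(BJ)/def2-SVP, in electronic energy in the gas phase, raises the barrier, counted from the reactant at its lowest located minimum, by 2.8 kcal/mol.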